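In `F[B-:1](F)([CH2:7][CH:4]=[CH2:6])[N+:5](C1OCCO1)=[CH2:2]>>F[B:1](F)[N:5](C1OCCO1)[CH2:2][CH2:6][CH:4]=[CH2:7]`, the bond to be made is C6-C2 and the bond to be broken is C7-B1. The step drawn here, read from left to right, is a transfer of the allyl group from boron to the imine carbon within the adduct of an allylborane with an imine, over a ring of six, giving an aminoborane. In the reactant `[CH2:6]=[CH:4][CH2:7][B-:1](F)(F)[N+:5](=[CH2:2])C1OCCO1`, B1 carries two fluorine atoms and N5 as well as the allyl group, which is attached through its methylene carbon C7. C4 links C7 to the methylene end C6. N5 holds a double bond to the methylene carbon C2 and a single bond to a carbon of a five-membered ring; that ring carbon stands between the two ring oxygen atoms and carries one hydrogen. As drawn, B1 has a formal negative charge and N5 a formal positive charge. In the step, C6-C4 drops to a single bond, C4-C7 rises to a double bond, and N5-C2 drops to a single bond. The product `[CH2:7]=[CH:4][CH2:6][CH2:2][N:5]([B:1](F)F)C1OCCO1` carries no formal charge: B1 has three neighbours, the two fluorine atoms and N5, and N5 bears a four-carbon chain that starts at C2 and ends in the double bond C4-C7. The structures are the gas-phase ones throughout, and a solvent model is laid on them in single-point calculations; barriers are told in electronic energy, at B3LYP-D3(BJ)/def2-SVP; as its zero a barrier has the reactant at its lowest located minimum. This step's barrier is 9.7 kcal/mol in the gas phase and 12.1 kcal/mol in a conductor-like polarizable continuum model of acetonitrile, and the shift is +2.4 kcal/mol. Across the 81 steps counted in this class, the median of the shifts is +2.1 kcal/mol, and +0.9 kcal/mol to +3.2 kcal/mol is the span of eight in ten; this step, itself counted, lies within that span. For a further step that belongs to this class, the barrier in the conductor-like model of acetonitrile is estimated as the one in the gas phase plus 2.1 kcal/mol, plus or minus 1.2 kcal/mol, the span's greatest distance from the median; what the margin covers is the shift's spread among the counted steps, not a model's error; the margin of this class is larger than half of its median shift (1.2 kcal/mol against 2.1 kcal/mol): in eight of ten counted steps the barrier shifts the same way, by +0.9 kcal/mol at one end and +3.2 kcal/mol at the other. For the step at hand, 9.7 kcal/mol plus 2.1 kcal/mol gives 11.8 kcal/mol, while the conductor-like model of acetonitrile gives 12.1 kcal/mol, so that 0.3 kcal/mol lies between the two, inside the margin; had nothing been added, 2.4 kcal/mol would lie between the two. This step's numbers are for its boat transition state.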